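Question: for the single step `O=[C:3](O)[CH2:7]C[C:2](=O)[NH2:9]>>O=[C:2]1C[CH2:7]1.O=[C:3](O)[NH2:9]`, say from the structures which bonds change, and then follow the calculated path from the reactant end to the product end.

The reactant `[NH2:9][C:2](=O)C[CH2:7][C:3](=O)O` is an open chain. C3 is the carbon of the acid group and carries a doubly bonded oxygen, a hydroxyl group and the methylene carbon C7. C2 is the carbon of the amide group and carries a doubly bonded oxygen and the nitrogen N9. One further methylene group links C7 to C2. The products are the three-membered ring ketone `O=[C:2]1C[CH2:7]1` and the carbamic acid `[NH2:9][C:3](=O)O`. Four bonds must change. C7-C2 forms and closes the small ring. C3-N9 forms and gives the second product. C7-C3 breaks, and C2-N9 breaks. The four reacting atoms C7, C2, N9 and C3 make up a ring of four atoms in the transition state.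

A forecaster who saw only the structures reasoned from the lone pair on N9. It reasoned that the nitrogen would reach for the acid carbon as in an addition to a carbonyl group. The forecaster argued that C3 would release C7 only once the new bond to nitrogen had developed, so C3-N9 should change before C7-C3. The forecaster judged the carbon-carbon bond to be the hardest one to stretch. Nitrogen attack and then carbon migration should, in the forecaster's view, give a path in two recognizable stages within one saddle. The forecaster thought the step would run strongly uphill toward a small-ring ketone, so the transition state should lie on the product side. The barrier was expected to be very high.

Two conventions come before the numbers. For the energies, the level is B3LYP-D3(BJ)/def2-SVP in the gas phase and the energies are given in electronic energy, unless something else is named; a barrier is counted from the minimum at the reactant end of the path. For the bonds, by bond order is meant the Wiberg bond order in the IAO basis.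

The place to look in the middle of the path is the four-atom ring, with the two bonds at C3 set beside the two bonds at C2: at 50% of the stretch of the path in which the bonds change the electronic energy at B3LYP-D3(BJ)/def2-SVP in the gas phase is 92.2 kcal/mol above the minimum at the reactant end of the path, with C7-C2 at 2.09 Å (bond order 0.19), C3-N9 at 1.53 Å (0.77), C7-C3 at 2.25 Å (0.42), C2-N9 at 1.57 Å (0.77). As for the sequence, along the path C3-N9 changes before C7-C2, and along the path C2-N9 lags behind C3-N9. For the two bonds at C2, along the path C7-C2 and C2-N9 change together. On the two bonds at C3: the blind forecast that C3-N9 would change before C7-C3 along the path has the numbers leaning its way: the bond orders in the middle of the path put C3-N9 ahead, though not by enough on every measure for a firm call. On the number of stages: the forecast that the path would run in two stages does not hold: the path has a single stage.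

Where does the top of the path lie? The calculation shows that the transition state comes at 63% of the stretch of the path in which the bonds change. On its position: the blind forecast that the transition state would be late holds: judged by how far the bond changes have come, the transition state is late. How high is it? The calculation gives a 97.0 kcal/mol barrier in electronic energy above the minimum at the reactant end of the path at B3LYP-D3(BJ)/def2-SVP in the gas phase. On the same geometries it gives a 98.7 kcal/mol barrier in electronic energy above the minimum at the reactant end of the path at ωB97M-V/def2-TZVP//B3LYP-D3(BJ)/def2-SVP in the gas phase. On the height: the blind forecast of 75.0 kcal/mol for the barrier in electronic energy above the minimum at the reactant end of the path at B3LYP-D3(BJ)/def2-SVP in the gas phase was 22.0 kcal/mol too low.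

What remains to look at is the product end, where the three-membered ring and the carbamic acid part at C2-N9: at 97% of the stretch of the path in which the bonds change the electronic energy at B3LYP-D3(BJ)/def2-SVP in the gas phase is 66.0 kcal/mol above the minimum at the reactant end of the path, with C7-C2 at 1.49 Å (bond order 0.96), C3-N9 at 1.37 Å (1.12), C7-C3 at 2.76 Å (0.00), C2-N9 at 2.14 Å (0.16).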